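`C[C:6]1(C)[CH:4]=[C:1](Oc2ccccc2)[CH:9]=[CH:7][S:5]1`

Take the groups as drawn, and begin at the atoms of the bond in question: C6 carries two methyl groups, and its ring neighbours are S5 and C4. S5 carries no group at all, just its two ring bonds, to C6 and to C7. Two atoms along from C6, at C1, stands a phenoxy group, joined through its oxygen. C4, C9 and C7 each carry one hydrogen. With labels on the reacting atoms, the step runs `C[C:6]1(C)[CH:4]=[C:1](Oc2ccccc2)[CH:9]=[CH:7][S:5]1>>C[C:6](C)=[CH:4]/[C:1](Oc1ccccc1)=[CH:9]\[CH:7]=[S:5]`.

As drawn, from left to right, this step is a six-electron ring opening of a 2H-thiopyran, in which the bond from sulfur to the saturated ring carbon breaks, to an open-chain thiocarbonyl compound with a cis middle double bond.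

What does the six-membered ring of the reactant contain? S5, C6, C4, C1, C9 and C7, with two carbon-carbon double bonds, C4-C1 and C9-C7, and C6 as its one saturated atom. Which bond is lost? S5-C6 breaks, and the ring opens between those two atoms. What happens to the bonds in between? C4-C1 drops to a single bond, and C9-C7 drops to a single bond. C6-C4 rises to a double bond, C1-C9 rises to a double bond, and S5-C7 rises to a double bond.

And what does each end of the new chain bear? S5 is now a terminal atom, bonded to C7 alone. C6 is the other terminus, with its two methyl groups and its double bond to C4. The phenoxy group now stands on the C1-C9 double bond.

Measured from the reactant at its lowest located minimum, the two barriers share one level, B3LYP-D3(BJ)/def2-SVP in the gas phase, which also gave geometries and harmonic frequencies; in this class one molecule passes through the saddle point.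

The energy that vibrations keep at absolute zero, the zero-point energy, differs between starting point and saddle point: that difference is added to the electronic barrier.

With zero-point energy the barrier of this step reads 17.7 kcal/mol, in electronic energy 19.0 kcal/mol: they differ by the correction, -1.3 kcal/mol.

Over 53 counted steps of the class: a median correction of -1.4 kcal/mol, -1.5 kcal/mol to -1.2 kcal/mol for four in five; this step's correction lies inside that range.

On a further step of the class take 1.4 kcal/mol off the electronic barrier and keep a margin of 0.2 kcal/mol: that held in at least four of five counted steps.

Here: 17.6 kcal/mol with the median correction, 17.7 kcal/mol by the calculation: 0.1 kcal/mol apart, inside the margin. With the geometries unchanged, a better level, ωB97M-V/def2-TZVP, gives this step an electronic barrier of 27.3 kcal/mol.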